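As drawn, `C1OCC12CO2` is a spiro compound: a four-membered ring that holds one oxygen and a three-membered ring that holds another share a single carbon. In the labelled form `C1OC12C[O:2][CH2:6]2`, C6 is a methylene carbon of the four-membered ring. It carries the two hydrogens H6a and H6b, it is bonded to the ring oxygen O2 on one side, and on the other side it is bonded to the spiro carbon, which in turn belongs to the epoxide. The second methylene group of the four-membered ring, also attached to O2, and the methylene group of the epoxide take no part in the step.

The whole step is written `C1OC12C[O:2][CH2:6]2>>C1O[C@@]12C[O+:2]=[C-:6]2.[H][H]`. Both hydrogens leave the same carbon: C6-H6a breaks, C6-H6b breaks, and H6a-H6b forms, so that `[H][H]` departs as a molecule of its own. What remains is `[C-:6]1=[O+:2]C[C@]12CO2`, in which C6 bears no hydrogen. In that drawing C6 has a formal negative charge, O2 a formal positive charge, and O2-C6 rises to a double bond. Both small rings are kept in the drawn product. At the saddle point C6, H6a and H6b form a three-membered ring of reacting atoms, while O2-C6 lies outside that ring.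

The geometries of the saddle point and of the minima on both sides were optimised at B3LYP-D3(BJ)/def2-SVP; every other level enters as a single point on those structures. Two questions are open. How high is the barrier to losing two hydrogens from one carbon next to oxygen? And by how much does that number differ from one level to another for this one saddle point?

A convention comes before any value: energies are given in electronic energy at B3LYP-D3(BJ)/def2-SVP in the gas phase, unless something else is named, and a barrier is counted from the minimum at the reactant end of the path. For the loss of `[H][H]` from C6 the optimisation level yields an 88.9 kcal/mol barrier in electronic energy above the minimum at the reactant end of the path at B3LYP-D3(BJ)/def2-SVP in the gas phase. The two ends of the path are separated by a reaction energy of 77.7 kcal/mol in electronic energy between the minima at the two ends of the path at B3LYP-D3(BJ)/def2-SVP in the gas phase.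

The nearest relative by name omits the dispersion term, and the single point there returns an 89.5 kcal/mol barrier in electronic energy above the minimum at the reactant end of the path at B3LYP/def2-SVP//B3LYP-D3(BJ)/def2-SVP in the gas phase. On the role of that term, at B3LYP-D3(BJ)/def2-SVP, in electronic energy, the D3(BJ) dispersion term moves the barrier, counted from the minimum at the reactant end of the path, by 0.6 kcal/mol, which counts as about the same. The corresponding end-to-end value is a reaction energy of 77.3 kcal/mol in electronic energy between the minima at the two ends of the path at B3LYP/def2-SVP//B3LYP-D3(BJ)/def2-SVP in the gas phase.

Next in the series the calculation finds a 95.4 kcal/mol barrier in electronic energy above the minimum at the reactant end of the path at M06-2X/def2-TZVP//B3LYP-D3(BJ)/def2-SVP in the gas phase. Against the level of the geometry, going from B3LYP-D3(BJ)/def2-SVP to M06-2X/def2-TZVP//B3LYP-D3(BJ)/def2-SVP, in electronic energy in the gas phase, raises the barrier, counted from the minimum at the reactant end of the path, by 6.6 kcal/mol. Reactant and products are then set apart by a reaction energy of 76.5 kcal/mol in electronic energy between the minima at the two ends of the path at M06-2X/def2-TZVP//B3LYP-D3(BJ)/def2-SVP in the gas phase.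

The remaining single point has a 92.6 kcal/mol barrier in electronic energy above the minimum at the reactant end of the path at ωB97M-V/def2-TZVP//B3LYP-D3(BJ)/def2-SVP in the gas phase. Its companion value is a reaction energy of 74.9 kcal/mol in electronic energy between the minima at the two ends of the path at ωB97M-V/def2-TZVP//B3LYP-D3(BJ)/def2-SVP in the gas phase. As for the shift, going from B3LYP-D3(BJ)/def2-SVP to ωB97M-V/def2-TZVP//B3LYP-D3(BJ)/def2-SVP, in electronic energy in the gas phase, raises the barrier, counted from the minimum at the reactant end of the path, by 3.7 kcal/mol.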